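The bonds to be made in `C[C:5]#[N+:6][O-:2].FC(F)(F)Oc1cccc([CH:7]=[O:1])c1>>C[C:5]1=[N:6][O:2][C@H:7](c2cccc(OC(F)(F)F)c2)[O:1]1` are C5-O1 and O2-C7. C5 carries the methyl group and is drawn triple-bonded to N6, and N6 carries O2. On the other partner, C7 is double-bonded to O1 and carries the benzene ring with its trifluoromethoxy group. In the product, C5-N6 is drawn double, and O1-C7 drops to a single bond. The ring drawn in the product has five atoms: C5, N6, O2, C7 and O1.

As drawn, from left to right, this step is a 1,3-dipolar cycloaddition of a nitrile oxide to a carbonyl group.

What has to be known before anyone quotes a barrier for this step? From which zero is it counted, and in what kind of energy? How high does the saddle point stand, and what becomes of that height as each further term comes in? As a convention, unless the sentence names something else, read every energy as electronic energy at ωB97M-V/def2-TZVP on geometries from B3LYP-D3(BJ)/def2-SVP in the gas phase and every barrier as measured from the complex of the two partners. The calculation gives a barrier of 17.6 kcal/mol above the complex of the two partners, in electronic energy at ωB97M-V/def2-TZVP//B3LYP-D3(BJ)/def2-SVP in the gas phase.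

Is that figure the barrier, or only one barrier? The bare electronic energy treats the nuclei as standing still, so the first term to ask about is the vibrational one. Zero-point energy is the vibrational energy that a molecule keeps even in its lowest quantum state. With this term included, the saddle point has a barrier of 17.8 kcal/mol above the complex of the two partners, in electronic energy with zero-point energy at ωB97M-V/def2-TZVP//B3LYP-D3(BJ)/def2-SVP in the gas phase. Going from electronic energy to electronic energy with zero-point energy at B3LYP-D3(BJ)/def2-SVP in the gas phase moves the barrier, counted from the complex of the two partners, by 0.2 kcal/mol: the two values count as about the same.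

What about enthalpy? The step has a barrier of 16.7 kcal/mol above the complex of the two partners, in enthalpy at ωB97M-V/def2-TZVP//B3LYP-D3(BJ)/def2-SVP in the gas phase. Going from electronic energy to enthalpy at B3LYP-D3(BJ)/def2-SVP in the gas phase moves the barrier, counted from the complex of the two partners, by 0.9 kcal/mol: the two values count as about the same.

And free energy, the next kind to test? Here the calculation reports a barrier of 19.7 kcal/mol above the complex of the two partners, in free energy (harmonic, 1 atm) at ωB97M-V/def2-TZVP//B3LYP-D3(BJ)/def2-SVP in the gas phase. Going from electronic energy to free energy (harmonic, 1 atm) at B3LYP-D3(BJ)/def2-SVP in the gas phase raises the barrier, counted from the complex of the two partners, by 2.1 kcal/mol.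

How much hangs on the treatment of the low modes? Treated after Grimme, they give a barrier of 19.1 kcal/mol above the complex of the two partners, in free energy (low modes after Grimme, 1 atm) at ωB97M-V/def2-TZVP//B3LYP-D3(BJ)/def2-SVP in the gas phase. Going from electronic energy to free energy (low modes after Grimme, 1 atm) at B3LYP-D3(BJ)/def2-SVP in the gas phase raises the barrier, counted from the complex of the two partners, by 1.5 kcal/mol.

One choice remains open: what does the standard state do? The harmonic treatment now gives a barrier of 19.7 kcal/mol above the complex of the two partners, in free energy (harmonic, 1 M) at ωB97M-V/def2-TZVP//B3LYP-D3(BJ)/def2-SVP in the gas phase. With the low modes after Grimme, the saddle point has a barrier of 19.1 kcal/mol above the complex of the two partners, in free energy (low modes after Grimme, 1 M) at ωB97M-V/def2-TZVP//B3LYP-D3(BJ)/def2-SVP in the gas phase.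

Where does the step lead, once the ring is closed?

The step has a reaction energy of -31.1 kcal/mol between the minima at the two ends of the path, in electronic energy at ωB97M-V/def2-TZVP//B3LYP-D3(BJ)/def2-SVP in the gas phase.

The same path has a reaction energy of -20.2 kcal/mol between the minima at the two ends of the path, in electronic energy at B3LYP-D3(BJ)/def2-SVP in the gas phase.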